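`COC(=O)[C:1]#[N+:3][N-:4]C.COC(=O)CC[C:9]#[CH:7]`

Two bonds have to be made: C1-C9 and N4-C7. Nothing has to be broken outright. Here is the whole change as drawn: `COC(=O)[C:1]#[N+:3][N-:4]C.COC(=O)CC[C:9]#[CH:7]>>COC(=O)CC[c:9]1[c:1](C(=O)OC)[n:3][n:4](C)[cH:7]1`. As drawn, from left to right, this step is a 1,3-dipolar cycloaddition of a nitrile imine to an alkyne.

I start on the left and read off each atom. C1 carries an ester group and is drawn with a triple bond to N3. N3 bears the formal positive charge. N4 bears the formal negative charge and a methyl group. That gives me a chain of three atoms, with C1 and N4 at its ends. In the other molecule, C7 is the terminal carbon and holds a hydrogen. C9 is its triple-bonded neighbour and carries a two-carbon chain that ends in a second ester group. So the nitrile imine brings three atoms and the alkyne brings two.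

Now the right side. The product has a five-membered ring. I find C1 joined to C9 and N4 joined to C7. The methyl group stays on N4, the ester group stays on C1, the chain stays on C9, and the hydrogen stays on C7. C1-N3 and C9-C7 are both drawn triple on the left, and both sit inside the ring on the right. Both formal charges are gone as drawn.

That settles the bookkeeping. Now the energies need a footing. What follows is electronic energy at B3LYP-D3(BJ)/def2-SVP in the gas phase wherever nothing else is named, with each barrier counted from the complex of the two partners. Bond orders are Wiberg bond orders in the IAO basis.

Where on the way does the transition state lie? The transition state comes at 22% of the stretch of the path in which the bonds change. I turn to C1-C9 and N4-C7 at that place. 22% into the stretch of the path in which the bonds change, the electronic energy at B3LYP-D3(BJ)/def2-SVP in the gas phase stands at 10.1 kcal/mol above the complex of the two partners; C1-C9 is 2.37 Å long (bond order 0.22), N4-C7 is 2.37 Å long (0.20).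

How far have the two forming bonds come there? The two forming bonds have made 16% of their change in bond order at the transition state, on average: by that measure (under 40% early, over 60% late) it is early; where it lies on the way, in per cent of the stretch, is another measure.

How high is the barrier? The computed answer is a barrier in electronic energy above the complex of the two partners at B3LYP-D3(BJ)/def2-SVP in the gas phase that comes to 10.1 kcal/mol. Beside it stands a barrier in electronic energy above the complex of the two partners at ωB97M-V/def2-TZVP//B3LYP-D3(BJ)/def2-SVP in the gas phase that comes to 13.2 kcal/mol. Along the path the bonds change in one stage.

Past the saddle point, what lengths do C1-C9 and N4-C7 reach? 97% into the stretch of the path in which the bonds change, the electronic energy at B3LYP-D3(BJ)/def2-SVP in the gas phase stands at 84.5 kcal/mol below the complex of the two partners; C1-C9 is 1.50 Å long (bond order 1.20), N4-C7 is 1.47 Å long (1.16).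

At 97% of that stretch the path is not yet at its end: the energy there lies 20.9 kcal/mol above the minimum at the product end of the path. For the whole path the calculation gives a reaction energy in electronic energy between the minima at the two ends of the path at B3LYP-D3(BJ)/def2-SVP in the gas phase that comes to -105.4 kcal/mol.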